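What happens along the path of this step, and how high is its barrier: `C=C/[CH:8]=[N+:3](\C)[CH2-:9].CCOC[C:5]#[CH:4]>>C=C[C@@H:8]1[N:3](C)[CH2:9][CH:4]=[C:5]1COCC`?

Let us start at the reactant end and read the two molecules as drawn, one atom at a time. In `C=C/[CH:8]=[N+:3](\C)[CH2-:9]` a vinyl group stands on C8, and C8 is double-bonded to N3. N3 carries a methyl group and the formal positive charge. Its other neighbour is C9, a methylene end with the formal negative charge. So this molecule offers two carbon ends, C8 and C9, with N3 between them. In `CCOC[C:5]#[CH:4]` C5 and C4 are joined by a triple bond. C4 bears a hydrogen, and C5 bears the ethoxymethyl group.

The step drawn here, read from left to right, is a 1,3-dipolar cycloaddition of an azomethine ylide to an alkyne.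

Now compare the ends with the drawn product. There C8 is bonded to C5 and C9 is bonded to C4, so C8-C5 forms and C9-C4 forms: these are the two new bonds. The product `C=C[C@H:8]1[C:5](COCC)=[CH:4][CH2:9][N:3]1C` holds a ring of five atoms. C8-N3 drops to a single bond, and C5-C4 is drawn as a double bond in the ring. The substituents stay where they were: the vinyl group on C8, the methyl group on N3 and the ethoxymethyl group on C5. C8 becomes a stereocentre, bearing a hydrogen, the vinyl group, N3 and C5.

That much the drawing gives. For the rest we need numbers, so let me state the terms first. The setting, unless another is named: electronic energy, B3LYP-D3(BJ)/def2-SVP, the gas phase, with a barrier measured from the complex of the two partners. Charges are IAO charges and bond orders are Wiberg bond orders in the IAO basis.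

How high is the barrier to joining these two molecules? The calculation gives a barrier of 3.0 kcal/mol in electronic energy above the complex of the two partners at B3LYP-D3(BJ)/def2-SVP in the gas phase. Right beside it stands a barrier of 3.9 kcal/mol in electronic energy above the complex of the two partners at ωB97M-V/def2-TZVP//B3LYP-D3(BJ)/def2-SVP in the gas phase.

Where does the transition state lie? The transition state comes at 22% of the stretch of the path in which the bonds change.

How far have the two forming bonds come there? At the transition state the two forming bonds stand, on average, at 18% of their change in bond order; under 40% counts as early and over 60% as late, so it is early; the per cent of the stretch measures something else, the place on the way. The path runs in one stage.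

Now take a further look at C8-C5 and C9-C4, the two forming bonds: 50% of the way along the stretch of the path in which the bonds change, the electronic energy at B3LYP-D3(BJ)/def2-SVP in the gas phase lies 8.0 kcal/mol below the complex of the two partners; C8-C5 measures 2.34 Å (bond order 0.44), C9-C4 measures 1.91 Å (0.70). Stay with the same two bonds, C8-C5 and C9-C4: 99% of the way along that stretch, the energy lies at -53.0 kcal/mol; C8-C5 measures 1.63 Å (bond order 0.91), C9-C4 measures 1.54 Å (0.99).

The path goes on beyond the point at 99% of that stretch: the energy there is still 18.5 kcal/mol above the minimum at the product end of the path. The step as a whole has a reaction energy of -71.5 kcal/mol in electronic energy between the minima at the two ends of the path at B3LYP-D3(BJ)/def2-SVP in the gas phase.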